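I start with what is drawn. The nitrone is `CC(C)(C)[N+:3](=[CH2:4])[O-:7]`. It has a tert-butyl group on N3, a bare methylene at C4, and a formal negative charge on O7. One alkyne is `C1CC1[C:9]#[CH:2]`, with a cyclopropyl ring on C9. The other is `COC[C:9]#[CH:2]`, with a methoxymethyl chain on C9. C2 carries only hydrogen in both. I write the cyclopropyl case out whole: `CC(C)(C)[N+:3](=[CH2:4])[O-:7].C1CC1[C:9]#[CH:2]>>CC(C)(C)[N:3]1[CH2:4][C:9](C2CC2)=[CH:2][O:7]1`.

Now I read the bonds. C4-C9 forms. O7-C2 forms. C4-N3 drops to a single bond, and C2-C9 drops from a triple to a double bond. The product ring has five atoms. The nitrone stays identical in the two reactions. I settle the position of the change: it sits directly on C9, an atom that takes on a new bond.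

What would one expect from that? The forecaster reasoned that a nitrone of this kind would be electron-rich. It expected faster reaction with an alkyne whose empty orbital lay low. The ether oxygen of the methoxymethyl chain should pull that orbital down and tighten the C4-C9 interaction. The cyclopropyl ring would instead donate into the alkyne and weaken the main interaction. The forecaster concluded that the methoxymethyl member would have the lower barrier and estimated the gap.

Unless something else is named, barriers are counted from the separated molecules and given in electronic energy, in the gas phase, at ωB97M-V/def2-TZVP//B3LYP-D3(BJ)/def2-SVP. As for the order of the two members in the calculation, the blind forecast that the methoxymethyl member would have the lower barrier holds: the barrier in electronic energy above the separated molecules at ωB97M-V/def2-TZVP//B3LYP-D3(BJ)/def2-SVP in the gas phase for the methoxymethyl member, 12.2 kcal/mol, is lower than that for the cyclopropyl member, 15.1 kcal/mol. The blind forecast of 1.5 kcal/mol for the gap by which the methoxymethyl member would lie below the other, both barriers taken in electronic energy above the separated molecules at ωB97M-V/def2-TZVP//B3LYP-D3(BJ)/def2-SVP in the gas phase, came out 1.4 kcal/mol too small, which counts as a hit. Going from the methoxymethyl chain to the cyclopropyl ring on C9, the barrier in electronic energy above the separated molecules at ωB97M-V/def2-TZVP//B3LYP-D3(BJ)/def2-SVP in the gas phase of the cyclopropyl member lies 2.9 kcal/mol above that of the methoxymethyl member.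

Next I go to the transition state, where the reacting atoms form a ring of five. For what comes now, charges are IAO charges and bond orders are Wiberg bond orders in the IAO basis, at B3LYP-D3(BJ)/def2-SVP. The group stands on C9. The bond to ask about is C4-C9, and then O7-C2. I take the distances and the charges on the other reacting atoms in one go: the two members are about the same in the C4-C9 distance, the O7-C2 distance, the charge on C4, the charge on O7 and the charge on C2, all at the transition state.

I stay with C9, the atom that carries the group. In the optimised structures, the charge on C9 at the transition state of the cyclopropyl member, -0.09 e, is more positive than that at the transition state of the methoxymethyl member, -0.12 e. How evenly do the two new bonds come on? For the methoxymethyl member, C4-C9 and O7-C2 are about equally far along at the transition state of the methoxymethyl member. And where on the path does the saddle point sit? Here the transition state is early in both members.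

Where does the step end? In the calculation, the reaction energy in electronic energy between the separate, relaxed molecules of the two sides at ωB97M-V/def2-TZVP//B3LYP-D3(BJ)/def2-SVP in the gas phase for the methoxymethyl member, -51.3 kcal/mol, is lower than that for the cyclopropyl member, -48.0 kcal/mol. I turn last to the level of the geometry, and I compare the two barriers there: the barrier in electronic energy above the separated molecules at B3LYP-D3(BJ)/def2-SVP in the gas phase for the methoxymethyl member, 6.6 kcal/mol, is lower than that for the cyclopropyl member, 10.4 kcal/mol.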